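`C/[N+:1]([O-:2])=[CH:3]/c1ccc(Cl)cc1.FC(F)(F)C[C:8]#[CH:9]`

Two bonds have to be made, C3-C8 and O2-C9, in this reaction: `C/[N+:1]([O-:2])=[CH:3]/c1ccc(Cl)cc1.FC(F)(F)C[C:8]#[CH:9]>>C[N:1]1[O:2][CH:9]=[C:8](CC(F)(F)F)[C@@H:3]1c1ccc(Cl)cc1`. Nothing is drawn as breaking outright. C3-N1 drops to a single bond. C8-C9 starts as the triple bond of the alkyne and ends as the double bond of the new ring. On the left, C3 carries the chlorophenyl ring and one hydrogen, N1 carries the methyl group and the formal positive charge, and O2 carries the formal negative charge. The alkyne is terminal: C9 carries its hydrogen, and C8 carries a methylene group with a trifluoromethyl group on it. O2 ends up on C9 and C3 ends up on C8, which places that side chain next to C3 in the five-membered ring of the product. As drawn, from left to right, this step is a 1,3-dipolar cycloaddition of a nitrone to an alkyne.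

The saddle point and the minima on both sides were optimised at B3LYP-D3(BJ)/def2-SVP in gas phase. At that saddle point the reacting atoms form a ring of five atoms. Every other level here is a single point on those same structures. As a chemist planning this reaction, I have some plain questions. How high is the barrier? How far does that number differ when the basis set is changed, when the functional is changed, and when both are changed? And what does the whole reaction release at each level? What follows is electronic energy at B3LYP-D3(BJ)/def2-SVP in the gas phase, with each barrier counted from the separated molecules, wherever nothing else is named.

Start with the differences, and begin with the change of basis set alone: set against B3LYP-D3(BJ)/def2-SVP, B3LYP-D3(BJ)/6-31G(d)//B3LYP-D3(BJ)/def2-SVP moves the barrier, counted from the separated molecules, by 0.8 kcal/mol: the two values count as about the same; both barriers are in electronic energy in the gas phase. Next, the same basis set under the other functional: set against B3LYP-D3(BJ)/def2-SVP, B3LYP/def2-SVP//B3LYP-D3(BJ)/def2-SVP raises the barrier, counted from the separated molecules, by 9.8 kcal/mol; both barriers are in electronic energy in the gas phase. Then both changes at once: set against B3LYP-D3(BJ)/def2-SVP, B3LYP/6-31G(d)//B3LYP-D3(BJ)/def2-SVP raises the barrier, counted from the separated molecules, by 9.1 kcal/mol; both barriers are in electronic energy in the gas phase.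

Now the barriers themselves, in that same order. On the level of the geometry, the calculation arrives at a barrier that comes to 8.5 kcal/mol in electronic energy above the separated molecules at B3LYP-D3(BJ)/def2-SVP in the gas phase. With the basis set changed, the step carries a barrier that comes to 7.7 kcal/mol in electronic energy above the separated molecules at B3LYP-D3(BJ)/6-31G(d)//B3LYP-D3(BJ)/def2-SVP in the gas phase. Under the other functional, the step carries a barrier that comes to 18.3 kcal/mol in electronic energy above the separated molecules at B3LYP/def2-SVP//B3LYP-D3(BJ)/def2-SVP in the gas phase. With both changes, the step carries a barrier that comes to 17.6 kcal/mol in electronic energy above the separated molecules at B3LYP/6-31G(d)//B3LYP-D3(BJ)/def2-SVP in the gas phase.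

That leaves the overall balance, from the two starting molecules to the finished ring. On the level of the geometry, the calculation arrives at a -47.2 kcal/mol reaction energy in electronic energy between the separate, relaxed molecules of the two sides at B3LYP-D3(BJ)/def2-SVP in the gas phase. With the basis set changed, the step has a -49.1 kcal/mol reaction energy in electronic energy between the separate, relaxed molecules of the two sides at B3LYP-D3(BJ)/6-31G(d)//B3LYP-D3(BJ)/def2-SVP in the gas phase. Under the other functional, the step has a -38.5 kcal/mol reaction energy in electronic energy between the separate, relaxed molecules of the two sides at B3LYP/def2-SVP//B3LYP-D3(BJ)/def2-SVP in the gas phase. With both changes, the step has a -40.5 kcal/mol reaction energy in electronic energy between the separate, relaxed molecules of the two sides at B3LYP/6-31G(d)//B3LYP-D3(BJ)/def2-SVP in the gas phase.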